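`C[C:9]1=[CH:6][CH2:8][S:10](=O)(=O)[CH2:1][CH:2]=[C:3]1c1ccncc1>>C/[C:9]([CH:6]=[CH2:8])=[C:3](\c1ccncc1)[CH:2]=[CH2:1].O=[S:10]=O`

`C[C:9]1=[CH:6][CH2:8][S:10](=O)(=O)[CH2:1][CH:2]=[C:3]1C#N>>C/[C:9]([CH:6]=[CH2:8])=[C:3](\C#N)[CH:2]=[CH2:1].O=[S:10]=O`

The two reactions drawn here belong to one class: read from left to right, each is a cheletropic loss of sulfur dioxide from a 2,7-dihydrothiepine 1,1-dioxide to a hexa-1,3,5-triene whose middle double bond is cis along the chain.

What stays the same in both: the skeleton and everything that happens to it. Each starting molecule is a seven-membered ring of six carbons and one sulfur, and the sulfur carries two oxygens. Walking round the ring by labels: S10, C1, C2, C3, C9, C6, C8, back to S10. C1 and C8 are the two methylene carbons on sulfur, C3-C2 and C6-C9 are the two ring double bonds, and C9 carries a methyl group. In the 4-pyridyl member and the cyano member alike, two bonds break, C8-S10 and C1-S10, and S10 leaves with its two oxygens as sulfur dioxide. No new connection between atoms forms. C8-C6 rises to a double bond, C9-C3 rises to a double bond, and C2-C1 rises to a double bond. C6-C9 drops to a single bond, and C3-C2 drops to a single bond.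

The one thing changed is the group on C3. The 4-pyridyl member has a pyridine ring there, joined through the carbon opposite its ring nitrogen; the cyano member has a cyano group, joined through its carbon. C3 is no end of a breaking bond: it is bonded to C2, and C2 to C1, the carbon bonded to S10. The carbon product is the open chain C1, C2, C3, C9, C6, C8, with the group still on C3 and the methyl group still on C9.

For either member a barrier is the height above the reactant at its lowest located minimum; no lower barrier is named where the two lie within 1.0 kcal/mol; one set of geometries, from B3LYP-D3(BJ)/def2-SVP, serves both kinds of energy, and the harmonic frequencies come from there too; all barriers here come from one level, B3LYP-D3(BJ)/def2-SVP, in the gas phase; to get the zero-point-corrected energy, the harmonic vibrations' zero-point energy is added to the electronic energy.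

In electronic energy, the 4-pyridyl member has a barrier of 23.3 kcal/mol and the cyano member one of 21.3 kcal/mol; between the two lies a gap of 2.0 kcal/mol, the cyano member being the lower.

The 4-pyridyl member's barrier stands at 20.3 kcal/mol and the cyano member's at 18.3 kcal/mol in the zero-point-corrected energy; the cyano member's is the lower by 2.0 kcal/mol.

From electronic energy to the zero-point-corrected energy the 4-pyridyl member's barrier moves by -3.0 kcal/mol and the cyano member's by -3.0 kcal/mol; the gap, the cyano member's barrier less the 4-pyridyl member's, stays at -2.0 kcal/mol: unchanged to the tenth.

For the 128 pairs counted in this class, which 92 reactions make up, the same change of the kind of energy moves a barrier by 2.8 kcal/mol in the median and a pair's gap by 0.1 kcal/mol, sizes without sign; eight of ten gaps move by 0.2 kcal/mol or less; counted over the 67 pairs whose gap is called in electronic energy: the same order in the zero-point-corrected energy in 62, the other order in none, too close to call in 5; this pair is among those counted.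

As for a further pair of this class, carry the gap over from electronic energy to the zero-point-corrected energy unchanged and allow 0.2 kcal/mol, which covers eight cases of ten; a single barrier is another matter: its median move, 2.8 kcal/mol, is at least twice the gap's, 0.1 kcal/mol; how true the harmonic treatment is lies outside these numbers.

This pair's own move of the gap, 0.0 kcal/mol, lies within the 0.2 kcal/mol that covers eight cases of ten; the pair's order holds: the cyano member has the lower barrier in electronic energy and in the zero-point-corrected energy.

How often such an estimate holds was counted on some computed cases of the class; for further cases it may hold less often.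

Outside that comparison, on the same geometries, the more reliable ωB97M-V/def2-TZVP gives electronic barriers of 40.1 kcal/mol for the 4-pyridyl member and 37.7 kcal/mol for the cyano member.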